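Look at the drawing first: `O(CCCc1ccccc1)c1cccc2oc(c([c:8]([O-:9])c12)[N+](=O)[O-])=O.[CH3:1][Br:7]>>c1(ccccc1)CCCOc1cccc2c1[c:8]([O:9][CH3:1])c([N+]([O-])=O)c(o2)=O.[Br-:7]` What sits on the reacting atoms? O9 carries the negative charge and is bonded to the ring carbon C8, and the ring atom next to C8 bears the nitro group. In the other reactant, C1 carries three hydrogens and Br7. Which bonds must change? O9-C1 forms and C1-Br7 breaks, so in the product O9 carries a methyl group and bromide stands as an ion of its own. What happens here is a halide displacement at carbon by an aryloxide.

So what is the barrier, and how does its number depend on the kind of energy and on the zero of the count? Throughout, the measure is gas-phase electronic energy, from the isolated molecules, if nothing else is said. Behind coordinates and energies stands the neural network potential OrbMol v2. For this saddle point you get a barrier of 11.8 kcal/mol in electronic energy above the separated molecules. The path was followed from one initial conformer.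

What happens if you leave the bare electronic energy? The next kind of energy here is free energy, and in the treatment of low modes after Grimme each vibration's entropy lies between that of a harmonic oscillator and that of a free rotor, the softer the vibration the closer to the rotor, while zero-point energy and enthalpy stay harmonic. Free energy (1 atm, 298 K, low modes treated after Grimme) in place of electronic energy lifts the barrier from the isolated molecules by 12.4 kcal/mol. That gives you a barrier of 24.2 kcal/mol in free energy above the separated molecules.

Now move the zero. Where else can you count from? The two partners also have a minimum in which they lie side by side as one pair. Counting from the partners' complex instead of the separated molecules puts 9.8 kcal/mol on the electronic barrier. For the same saddle point you now have a barrier of 21.6 kcal/mol in electronic energy above the complex of both partners. The free-energy counterpart is a barrier of 22.4 kcal/mol in free energy above the partners' complex. The potential stands in for ωB97M-V with def2-TZVPD.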